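What is the barrier of the step `C[C@H:1]1[CH2:9][CH:5]=[N:8]1>>C/[CH:1]=[N:8]\[CH:5]=[CH2:9]`, and what does that number count?

The reactant is a four-membered ring. A methyl group and one hydrogen sit on C1, which is bonded to N8 and to the methylene carbon C9. C5 carries one hydrogen and a double bond to N8, and N8 carries no hydrogen. On going to the product, C9-C1 breaks, C5-N8 drops to a single bond, and both N8-C1 and C9-C5 rise to double bonds. The product is an open chain in which the methyl group stays on C1 and C9 is a terminal methylene.

The step drawn here, read from left to right, is a four-electron ring opening of a 1-azetine.

The forecaster reasoned that opening the four-membered ring would drive the step. It reasoned that the product would gain only modest conjugation, which it mistakenly took to offset part of this drive; any conjugation gained in fact adds to the drive. It expected the step to be clearly downhill, though not dramatically so. The forecaster reasoned that the methyl group on C1 would help a little by stabilising partial radical or cationic character at that carbon. It also reasoned that the nitrogen lone pair would soften the saddle point compared with the all-carbon ring, so the barrier should come out below the all-carbon value.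

Any number for the climb needs a stated convention. The level is ωB97M-V/def2-TZVP//B3LYP-D3(BJ)/def2-SVP in the gas phase and the energies are given in electronic energy, unless something else is named; a barrier is counted from the reactant at its lowest located minimum. The calculation places the saddle point at a barrier of 40.8 kcal/mol in electronic energy above the reactant at its lowest located minimum at ωB97M-V/def2-TZVP//B3LYP-D3(BJ)/def2-SVP in the gas phase. The blind forecast of 30.0 kcal/mol for the barrier in electronic energy above the reactant at its lowest located minimum at ωB97M-V/def2-TZVP//B3LYP-D3(BJ)/def2-SVP in the gas phase came out 10.8 kcal/mol too low.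

Turning to the level of theory, the barrier in electronic energy above the reactant at its lowest located minimum in the gas phase, always with the saddle point and the minima on both sides as optimised at B3LYP-D3(BJ)/def2-SVP, comes to 37.5 kcal/mol at B3LYP-D3(BJ)/def2-SVP, 38.5 kcal/mol at B3LYP/6-31G(d), 38.0 kcal/mol at B3LYP-D3(BJ)/6-31G(d), 40.8 kcal/mol at M06-2X/6-311+G(d,p) and 40.8 kcal/mol at ωB97M-V/def2-TZVP. Taken one at a time, set against B3LYP-D3(BJ)/def2-SVP, B3LYP/6-31G(d)//B3LYP-D3(BJ)/def2-SVP moves the barrier, counted from the reactant at its lowest located minimum, by 0.9 kcal/mol, which counts as about the same, both in electronic energy in the gas phase. Likewise, set against B3LYP-D3(BJ)/def2-SVP, B3LYP-D3(BJ)/6-31G(d)//B3LYP-D3(BJ)/def2-SVP moves the barrier, counted from the reactant at its lowest located minimum, by 0.5 kcal/mol, which counts as about the same, both in electronic energy in the gas phase. In the same comparison, set against B3LYP-D3(BJ)/def2-SVP, M06-2X/6-311+G(d,p)//B3LYP-D3(BJ)/def2-SVP raises the barrier, counted from the reactant at its lowest located minimum, by 3.3 kcal/mol, both in electronic energy in the gas phase.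

The step ends at the open chain, with a reaction energy in electronic energy between the minima at the two ends of the path at ωB97M-V/def2-TZVP//B3LYP-D3(BJ)/def2-SVP in the gas phase that comes to -2.6 kcal/mol. Beside it stands a reaction energy in electronic energy between the minima at the two ends of the path at B3LYP-D3(BJ)/def2-SVP in the gas phase that comes to -6.9 kcal/mol. The remaining figure is a reaction energy in electronic energy between the separate, relaxed molecules of the two sides at ωB97M-V/def2-TZVP//B3LYP-D3(BJ)/def2-SVP in the gas phase that comes to -2.4 kcal/mol. The blind forecast of -16.0 kcal/mol for the reaction energy in electronic energy between the separate, relaxed molecules of the two sides at ωB97M-V/def2-TZVP//B3LYP-D3(BJ)/def2-SVP in the gas phase came out 13.6 kcal/mol too low.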